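Take the groups around the reacting atoms, and read them from the step as you see it drawn: `C[S:8][O:3][C@@H:6](c1cccc(Cl)c1)[C:2]#[CH:5]>>C[S@:8]([CH:5]=[C:2]=[CH:6]c1cccc(Cl)c1)=[O:3]`. As drawn, from left to right, this step is a [2,3]-sigmatropic rearrangement of a propargylic sulfenate to an allenyl sulfoxide. What sits on sulfur? S8 carries a methyl group and is bonded to O3, and O3 in turn is bonded to C6. What sits on C6? You find one hydrogen, a phenyl ring with a chlorine at its meta position, and C2, the inner carbon of the alkyne. The alkyne's end carbon, C5, bears one hydrogen. As drawn, C6 is a stereocentre on the reactant side. Now turn to the product side. That molecule is an allene, with C5, C2 and C6 in a row; C5 bears the sulfoxide group, C6 bears the chlorophenyl ring, and each of these two carbons carries one hydrogen. As drawn, S8 is the stereocentre here, with its methyl group, O3 and C5 around it. Which bonds are new, and which are gone? C5-S8 is new, and C6-O3 is gone. C2-C6 rises to a double bond, O3-S8 gains double-bond character, and C5-C2, a triple bond in the reactant, is drawn as a double bond in the product. At the transition state, S8, O3, C6, C2 and C5 form a ring of five atoms. The geometries come from B3LYP-D3(BJ)/def2-SVP and stay the same at both levels; the energies are electronic, in the gas phase; each reaction energy is taken between the reactant and the product, each at its lowest located minimum. At M06-2X/def2-TZVP this step's reaction energy is -3.5 kcal/mol; at ωB97M-V/def2-TZVP it is -5.2 kcal/mol, a shift of -1.7 kcal/mol. For this class (138 counted steps), the median shift is -2.6 kcal/mol, with eight of ten between -3.4 kcal/mol and -1.9 kcal/mol; this step, one of those counted, lies over that span. With a further step of this class in hand, the reaction energy at ωB97M-V/def2-TZVP is estimated as the one at M06-2X/def2-TZVP less 2.6 kcal/mol, usually to within 0.8 kcal/mol, that span's farthest reach from its median; the margin is on the shift between the two levels alone, not on how accurate either level is. This step by the rule: -3.5 kcal/mol less 2.6 kcal/mol comes to -6.1 kcal/mol; the value computed at ωB97M-V/def2-TZVP is -5.2 kcal/mol, 0.9 kcal/mol away, outside the margin; if the 2.6 kcal/mol is left out, the gap comes to 1.7 kcal/mol.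

How often such an estimate holds was counted on some computed cases of the class; for further cases it may hold less often.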